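The forecaster thought first of a ring closure when it saw the open chain `C[C:4]#[C:2][NH:3]/[N:6]=[CH:1]\N` beside the product `C[C:4]1=[C-:2][NH+:3]=[N:6][C@H:1]1N`. As drawn, C1 is the carbon of the carbon-nitrogen double bond and bears an amino group. C4 is the alkyne carbon that bears the methyl group. Between them lie C2, N3 and N6, so joining the two ends gives a five-membered ring. The new bond is C1-C4, which forms, and no bond of the chain breaks. In the drawn product C2 carries a formal negative charge and N3 a formal positive one, and C1 has become a stereocentre.

The forecaster reasoned that the linear alkyne would have to bend strongly to bring the two carbons within reach. It expected the chain to twist away from its conjugated arrangement, and it reasoned that this would cost energy. The forecaster judged the charge-separated product to be poorly stabilised without a surrounding medium, and it expected the negative carbon to find only weak support. It concluded that the step should run against the energy gradient or come close to thermoneutral. From this the forecaster inferred a late transition state, in which the alkyne would already be bent and the new bond would have come a long way. The forecaster thought that the amino group would help the attack by C1 and that the methyl group would hinder it slightly. It expected a forming distance on the short side for a carbon-carbon closure.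

The geometry of the saddle point comes before any energy. The optimised structure has C1-C4 at 2.05 Å at the transition state, against C1-C4 at 1.52 Å at the product end of the path. On this distance, the blind forecast of 2.10 Å for C1-C4 at the transition state was 0.05 Å too long, which counts as a hit.

How far the bonds have changed needs a convention: bond orders are Wiberg bond orders in the IAO basis and charges are IAO charges, at B3LYP-D3(BJ)/def2-SVP. The saddle point shows a bond order of 0.49 for C1-C4 at the transition state and a bond order of 2.02 for C2-C4. The two bonds at N6 come with a bond order of 1.33 for C1-N6 and a bond order of 1.29 for N3-N6. For the new bond, C1-C4 stands at 50% of its change in bond order. In the calculation the path has a single stage. Concerning the place of the saddle point on that path, the blind forecast that the transition state would be late does not hold: the saddle point is central.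

The charges of the two carbons that join can be followed as well. C4 carries -0.13 e on C4 at the reactant end of the path and -0.06 e on C4 at the transition state. C1 carries 0.10 e on C1 at the reactant end of the path and 0.03 e on C1 at the transition state.

The energies remain, and they too need a convention: unless something else is named, an energy here is an electronic energy at ωB97M-V/def2-TZVP on geometries from B3LYP-D3(BJ)/def2-SVP in the gas phase, and a barrier is counted from the minimum at the reactant end of the path. Between its two ends the step has a 22.7 kcal/mol reaction energy in electronic energy between the minima at the two ends of the path at ωB97M-V/def2-TZVP//B3LYP-D3(BJ)/def2-SVP in the gas phase. The height of the saddle point was evaluated with three functionals on one set of geometries: with the saddle point and the minima on both sides kept as optimised at B3LYP-D3(BJ)/def2-SVP, the barrier in electronic energy above the minimum at the reactant end of the path in the gas phase comes to 56.5 kcal/mol at B3LYP-D3(BJ)/def2-SVP, 62.9 kcal/mol at M06-2X/def2-TZVP and 58.9 kcal/mol at ωB97M-V/def2-TZVP. The blind forecast of 32.0 kcal/mol for the barrier in electronic energy above the minimum at the reactant end of the path at ωB97M-V/def2-TZVP//B3LYP-D3(BJ)/def2-SVP in the gas phase was 26.9 kcal/mol too low.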